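Reading `CC(C)/[CH:2]=[S+:1]/[O-:6].O=C(C(F)(F)F)[CH:7]=[CH2:8]>>CC(C)[C@H:2]1[S:1][O:6][CH2:8][C@@H:7]1C(=O)C(F)(F)F`, the bonds that have to be made are C2-C7 and O6-C8, while C2-S1 and C7-C8 each drop to a single bond. The step drawn here, read from left to right, is a 1,3-dipolar cycloaddition of a sulfine (a thiocarbonyl oxide) to an alkene. The left-hand molecule, `CC(C)/[CH:2]=[S+:1]/[O-:6]`, is the sulfine. Its reacting atoms run in a chain from C2 through S1 to O6. C2 is double-bonded to S1 and bears one hydrogen and an isopropyl group. S1 carries a formal positive charge, and O6, a terminal oxygen bonded to S1 alone, carries a formal negative charge. The bond S1-O6 is drawn single on both sides of the arrow. The partner, `[CH2:8]=[CH:7]C(=O)C(F)(F)F`, is a vinyl ketone, with its double bond between C7 and C8. C8 is the methylene end and bears two hydrogens. C7 bears one hydrogen and the carbonyl carbon of the ketone, whose other substituent is a trifluoromethyl group. Neither the ketone group nor the isopropyl group has a labelled atom in the reaction as drawn. The new bond C2-C7 links the sulfine carbon to the alkene carbon that carries the ketone, and the new bond O6-C8 links the sulfine oxygen to the methylene end. The product, `CC(C)[C@H:2]1[S:1][O:6][CH2:8][C@@H:7]1C(=O)C(F)(F)F`, has a new ring of five atoms, made up of sulfur, oxygen and three carbons. S1 and O6 are uncharged in it, and C2 and C7 are stereocentres, drawn with a defined configuration. The transition state has the reacting atoms in a ring of five atoms, and it is exo, with the ketone's carbonyl group s-trans to the reacting C7-C8 double bond. On geometries from B3LYP-D3(BJ)/def2-SVP throughout: electronic energies in the gas phase, with barriers from the complex of the two partners. Counted from the separated molecules this step's barrier at B3LYP-D3(BJ)/def2-SVP is 1.4 kcal/mol: the two first bind to a complex 9.3 kcal/mol below them, and it is from that complex that the climb to the saddle point starts; so the barriers here count from it. The depth of the complex is no sharp number here: in a double-zeta basis close partners borrow each other's basis functions, and that lowers both the complex and the transition state by a few kcal/mol against the separated molecules. Between B3LYP-D3(BJ)/def2-SVP and ωB97M-V/def2-TZVP this step's barrier moves by +8.1 kcal/mol: from 10.7 kcal/mol to 18.8 kcal/mol. Among the 450 steps of its class computed alike the median move is +8.0 kcal/mol; between +7.0 kcal/mol and +8.9 kcal/mol lie eight of ten: this step lies inside that span. In eight of ten or more of these steps the class's median, added to the barrier at B3LYP-D3(BJ)/def2-SVP, gave the barrier at ωB97M-V/def2-TZVP to within 1.0 kcal/mol: on a next step of the class computed alike allow for that much. On this step itself 10.7 kcal/mol with the median added gives 18.7 kcal/mol, 0.1 kcal/mol from the 18.8 kcal/mol at ωB97M-V/def2-TZVP: within that allowance; taken as it is, the barrier at B3LYP-D3(BJ)/def2-SVP misses that at ωB97M-V/def2-TZVP by 8.1 kcal/mol; this step is itself among the 450 steps counted.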